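`[OH:2][c:4]1[c:1]([c:7](c2c(O[C@@H](CC2=O)c2ccc(O)cc2)c1)[OH:11])-[c:9]1[c:10]([OH:6])c2C(C[C@@H](c3ccc(O)cc3)Oc2c[c:5]1[OH:3])=O`

Start with the hydroxy groups beside the moving bond, C9-C1, which joins the central aromatic rings of this molecule: `[OH:2][c:4]1[c:1]([c:7](c2c(O[C@@H](CC2=O)c2ccc(O)cc2)c1)[OH:11])-[c:9]1[c:10]([OH:6])c2C(C[C@@H](c3ccc(O)cc3)Oc2c[c:5]1[OH:3])=O`

Around C9-C1, C10 bears a hydroxy group, C5 bears a hydroxy group, C7 bears a hydroxy group and C4 bears a hydroxy group. Each of those rings also carries a fused ring holding a ketone, and you find one ketone next to the carbon bearing O6 and the other next to the carbon bearing O11. What sort of motion is this? No bond forms or breaks: this is a biaryl-type turn through the plane. You follow it from one minimum across a saddle point to a second minimum drawn like the first. OrbMol v2 (a neural network potential) produced both energies and geometries.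

A forecaster studied this drawing and reasoned that oxygens at all the neighbouring positions would hold the rings almost square to each other at the start, with free O2 and O3 leaning their hydrogens toward the face of the opposite ring and tilting the rings a little off square. Passing through the plane, the forecaster argued, would push O3 against O11 and O6 against O2 at the same moment. O11 and O6 seemed locked, their hydrogens held by the neighbouring ketones, and they would therefore offer bare lone pairs to the other ring. O2 and O3 were free to rotate, however, and their hydrogens could bridge into those lone pairs, turning a pure repulsion into a compressed but partly attractive contact. Oxygen also looked small beside methyl or halogen groups. The forecaster still charged the flat form for a stretched central bond, splayed ortho bonds, buckled rings and a loosened chelate, and credited back some conjugation and the bridges. The call was a barrier of middling size, well below those of bulkier biaryls yet substantial.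

Now the calculation. The potential imitates ωB97M-V/def2-TZVPD. What happens to the rings? The angle between the two ring planes is about 60° before the turn, 9° at the saddle point and about 60° after the turn. The guess of 82° for the twist at the start was about 22° too wide.

Which atoms face each other at the top of the path? At the saddle point C5 faces C7 and C10 faces C4. The torsion C5-C9-C1-C4 measures 169° at the saddle. Keep your eye on H3, which belongs to the hydroxy group at O3 on one ring, and on O11 on the other ring. How tight is each meeting? Where C5 passes C7, the nearest approach is H3···O11 at 1.57 Å. At the saddle point, where C10 meets C4, O6···O2 is down to 2.39 Å. A turn about C5-O3 comes with the motion.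

What happens to the frame around the moving bond? At the transition state C9-C1 reads 1.52 Å; it is 1.48 Å before the turn and 1.48 Å after the turn. Before the turn the angle C10-C9-C1 is 120°, at the transition state 125°, after the turn 120°. A second flat form, C5 beside C4, was left out.

What does the climb cost you? Counting starts at the first minimum, in gas-phase electronic energy. The turn takes a barrier of 34.2 kcal/mol. The barrier belongs to one initial conformer. On the barrier the forecaster gave 18.0 kcal/mol, which is 16.2 kcal/mol too low. End minus start is 0.1 kcal/mol, too little to call one the lower.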